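`O=C(C(F)(F)F)/[CH:5]=[CH:6]\[CH2:3][O:9][C:8]#[N:1]>>O=C(C(F)(F)F)[C@@H:5]([N:1]=[C:8]=[O:9])[CH:6]=[CH2:3]`

`CC(C)O/[CH:5]=[CH:6]\[CH2:3][O:9][C:8]#[N:1]>>CC(C)O[C@@H:5]([CH:6]=[CH2:3])[N:1]=[C:8]=[O:9]`

Read from left to right, both reactions drawn here are of one class: each is a [3,3]-sigmatropic rearrangement of an allylic cyanate or thiocyanate to an isocyanate or isothiocyanate.

One thing separates the two structures: the group on C5. The trifluoroacetyl member has a ketone carbonyl there, its carbon also holding a trifluoromethyl group; the isopropoxy member has an isopropoxy group there, joined to C5 through its oxygen. The rest of the reactant is one chain in both: C5 is double-bonded to C6, C6 is bonded to the methylene carbon C3, C3 to O9, O9 to C8, and C8 is triple-bonded to N1. Each molecule is an allylic cyanate with its cyanate oxygen on C3.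

In both reactions, in the same step, N1-C5 forms and O9-C3 breaks. C6-C5 drops to a single bond, C3-C6 rises to a double bond, and C8-O9 rises to a double bond. N1-C8, triple in the reactant, is drawn double in the product. The varied group stands directly on C5, an atom that gains a bond. Both products are isocyanates: C5 now holds N1, one hydrogen, a vinyl group made of C6 and C3, and the varied group. In the trifluoroacetyl member the product is a ketone with the isocyanate on the carbon next to its carbonyl; in the isopropoxy member C5 carries both oxygen and nitrogen.

For either member a barrier is the height above the reactant at its lowest located minimum; the energies in both media rest on the geometries optimised in the gas phase; the barriers are given in electronic energy, all of them at B3LYP-D3(BJ)/def2-SVP; no lower barrier is named where the two lie within 1.0 kcal/mol. In the gas phase, the trifluoroacetyl member has a barrier of 16.8 kcal/mol and the isopropoxy member one of 9.3 kcal/mol: the isopropoxy member has the lower barrier, by 7.5 kcal/mol. In a conductor-like polarizable continuum model of toluene the barrier is 17.5 kcal/mol for the trifluoroacetyl member and 7.5 kcal/mol for the isopropoxy member: the two lie 10.0 kcal/mol apart, and the isopropoxy member has the lower barrier. Between the gas phase and the conductor-like model of toluene the two barriers move by +0.7 kcal/mol (the trifluoroacetyl member) and -1.8 kcal/mol (the isopropoxy member): the gap (the isopropoxy member's barrier less the trifluoroacetyl member's) goes from -7.5 kcal/mol to -10.0 kcal/mol and so moves by 2.5 kcal/mol. With 212 pairs of 155 reactions of this class counted, 0.6 kcal/mol is the median size of a barrier's move and 0.4 kcal/mol that of a gap's; eight of ten gaps move by 1.0 kcal/mol or less; 144 of the pairs have a gap that is called in the gas phase: in the conductor-like model of toluene the order is kept in 140 of these, turned round in none and too close to call in 4; this pair is among those counted. Where a further pair of the class comes in, the gap in the conductor-like model of toluene is estimated as the gap in the gas phase, plus or minus 1.0 kcal/mol in eight cases of ten; a single barrier moves further, though by less than twice as much: 0.6 kcal/mol in the median against 0.4 kcal/mol; the 1.0 kcal/mol comes from the spread of the gaps' moves and says nothing of the error of the continuum model. The gap of this pair moves by 2.5 kcal/mol, which lies beyond the 1.0 kcal/mol that covers eight cases of ten; the order of the two holds, with the isopropoxy member the lower in the gas phase as in the conductor-like model of toluene.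

How often such an estimate holds was counted on some computed cases of the class; for further cases it may hold less often.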